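Which bonds have to be made and broken in `C[c:9]1[n:6][n:2][n:8](-c2ccco2)[n:1]1>>C[C:9]#[N+:1][N-:8]c1ccco1.[N:6]#[N:2]`?

As drawn, from left to right, this step is a loss of dinitrogen from a 2-substituted tetrazole to a nitrile imine.

C9-N6 and N8-N2 are the two bonds that have to break, and no bond forms between atoms that start apart. The reactant `C[c:9]1[n:6][n:2][n:8](-c2ccco2)[n:1]1` is a five-membered ring of one carbon and four nitrogens, running C9, N6, N2, N8, N1 and back to C9. C9 carries a methyl group. N8 carries a furan ring, joined through the furan carbon next to the ring oxygen. Breaking C9-N6 and N8-N2 cuts the ring on two sides and takes out the neighbouring pair N6 and N2, which leaves as dinitrogen, `[N:6]#[N:2]`, with N2-N6 drawn as a triple bond. The open chain that remains is `C[C:9]#[N+:1][N-:8]c1ccco1`: the methyl group on C9, C9-N1 drawn as a triple bond, N1 with a formal positive charge, and N8 with a formal negative charge and the furan ring.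

All barriers rest on electronic energies from B3LYP-D3(BJ)/def2-SVP; nothing was optimised in a solvent model: the gas-phase geometries are kept, and the energy in such a model is computed on them as they are; each barrier stands above the reactant at its lowest located minimum. This step's barrier stands at 33.3 kcal/mol in the gas phase and at 34.9 kcal/mol in a conductor-like polarizable continuum model of acetonitrile: the change of medium shifts the barrier by +1.6 kcal/mol. With 274 steps of this class counted, this change of medium moves the barrier by +3.0 kcal/mol in the median; +1.0 kcal/mol to +3.6 kcal/mol covers eight of ten steps; this step belongs to those counted and lies within that span. For a further step that belongs to this class, the class's rule gives that step's barrier in the conductor-like model of acetonitrile as the one in the gas phase plus 3.0 kcal/mol, the margin being 2.0 kcal/mol, the farthest that the span runs from its median; the margin is on the shift alone, not on how true the continuum model is; more than half of the median shift is margin here (2.0 kcal/mol of 3.0 kcal/mol): the direction carries to a further step, the size much less so. Taking this step as the case, 33.3 kcal/mol plus 3.0 kcal/mol is 36.3 kcal/mol; computed in the conductor-like model of acetonitrile, the barrier is 34.9 kcal/mol; the gap, 1.4 kcal/mol, lies inside the margin; had nothing been added, 1.6 kcal/mol would lie between the two.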